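Look at the two aldehydes as drawn: `CC(C)([CH:4]=[O:7])CC#N` and `CC(C)([CH:4]=[O:7])c1ccco1`. What sits next to the reacting carbon C4? In both, a carbon bearing two methyl groups. Its third group is the one change: cyanomethyl in one member, 2-furyl in the other. The changed group stands on no reacting atom and next to none: one saturated carbon lies between it and C4. The reagent is `[BH3-][NH3+]`, and for the cyanomethyl member the step is drawn as `[BH3-:1][NH3+:8].CC(C)(CC#N)[CH:4]=[O:7]>>[BH2:1][NH2:8].CC(C)(CC#N)[CH2:4][OH:7]`. What must happen? Two bonds form, H1-C4 and H8-O7, and two break, B1-H1 and H8-N8.

What would you guess from the structures alone? The forecaster reasoned that delivery of the hydride would be the demanding part. It reasoned that a carbonyl carbon poorer in electrons would accept the hydride more readily. The forecaster expected the cyano group to pull electron density from C4 through the saturated carbons. It expected the 2-furyl group to do little for the carbonyl. The forecaster pictured the cyano nitrogen reaching toward the hydrogens on nitrogen for some extra stabilisation. The forecaster concluded that the cyanomethyl member would have the lower barrier. It guessed the size of the gap too.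

The level is ωB97M-V/def2-TZVP//B3LYP-D3(BJ)/def2-SVP in the gas phase and the energies are given in electronic energy, unless something else is named; a barrier is counted from the separated molecules. The blind forecast that the cyanomethyl member would have the lower barrier holds: the barrier in electronic energy above the separated molecules at ωB97M-V/def2-TZVP//B3LYP-D3(BJ)/def2-SVP in the gas phase for the 2-furyl member, 3.9 kcal/mol, is higher than that for the cyanomethyl member, 0.0 kcal/mol. On the size of the gap, the blind forecast of 1.3 kcal/mol for the gap by which the cyanomethyl member would lie below the other, both barriers taken in electronic energy above the separated molecules at ωB97M-V/def2-TZVP//B3LYP-D3(BJ)/def2-SVP in the gas phase, came out 2.6 kcal/mol too small. Member against member, the barrier in electronic energy above the separated molecules at ωB97M-V/def2-TZVP//B3LYP-D3(BJ)/def2-SVP in the gas phase of the cyanomethyl member lies 3.9 kcal/mol below that of the 2-furyl member.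

Now you turn to the transition states. By bond order is meant the Wiberg bond order in the IAO basis, by charge the IAO charge, at B3LYP-D3(BJ)/def2-SVP. The transition state is early in both members. Start at C4, where H1 arrives. How far has H1 come? At the transition state of the cyanomethyl member, B1-H1 and H1-C4 are about equally far along, and at the transition state of the 2-furyl member, B1-H1 and H1-C4 are about equally far along. And H8, on its way to O7? H8-O7 and H8-N8 are about equally far along at the transition state of the cyanomethyl member, and at the transition state of the 2-furyl member, H8-O7 and H8-N8 are about equally far along. Now set the two hydrogens of the cyanomethyl member against each other. At the transition state of the cyanomethyl member, H1-C4 is further along than H8-O7, and B1-H1 is further along than H8-N8 at the transition state of the cyanomethyl member. How evenly do the bonds change? The synchronicity at the transition state of the cyanomethyl member, 0.82, is smaller than that at the transition state of the 2-furyl member, 0.88.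

Which charges sit on the reacting atoms? You find C4 with a charge of 0.17 e at the transition state of the cyanomethyl member and C4 with a charge of 0.19 e at the transition state of the 2-furyl member. The charge on O7 at the transition state of the cyanomethyl member, -0.56 e, is more negative than that at the transition state of the 2-furyl member, -0.53 e, and the charge on B1 at the transition state of the 2-furyl member, -0.18 e, is more negative than that at the transition state of the cyanomethyl member, -0.15 e. What of overall progress and the remaining charges? The two members are about the same in the mean share of their change in bond order that the four forming and breaking bonds have made, the charge on H8, the charge on N8 and the charge on H1, all at the transition state.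

Where does the step end? The reaction energy in electronic energy between the separate, relaxed molecules of the two sides at ωB97M-V/def2-TZVP//B3LYP-D3(BJ)/def2-SVP in the gas phase for the 2-furyl member, -24.9 kcal/mol, and that for the cyanomethyl member, -24.3 kcal/mol, are about the same. Finally, you can compare the level used for the geometries: the barrier in electronic energy above the separated molecules at B3LYP-D3(BJ)/def2-SVP in the gas phase for the 2-furyl member, -1.7 kcal/mol, is higher than that for the cyanomethyl member, -6.5 kcal/mol.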